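Start with the azide `CC(C)(C)[N:1]=[N+:5]=[N-:7]`. A tert-butyl group sits on N1, N5 stands in the middle of the chain with the formal positive charge, and N7 at the other end carries the formal negative charge and bears no group. The partner `C[C:3]#[C:9]c1ccoc1` holds a triple bond between C3 and C9. A methyl group sits on C3, and a furan ring sits on C9. Each end of the triple bond thus carries a group, and the two groups differ.

The reaction as drawn is `CC(C)(C)[N:1]=[N+:5]=[N-:7].C[C:3]#[C:9]c1ccoc1>>CC(C)(C)[n:1]1[n:5][n:7][c:3](C)[c:9]1-c1ccoc1`.

As drawn, from left to right, this step is a 1,3-dipolar cycloaddition of an azide to an alkyne.

Reading the two sides against each other, two bonds form: N1-C9 and N7-C3. The tert-butyl group therefore ends up on a ring nitrogen beside the carbon that bears the furan ring, and the methyl group on the carbon beside N7. In the product, N1, N5, N7, C3 and C9 make up one ring. At the transition state the reacting atoms form a ring of five atoms.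

This saddle point and the minima on both sides were optimised at B3LYP-D3(BJ)/def2-SVP in the gas phase. Every other level here is a single point on those optimised structures. The drawing leaves three questions open. How high is the barrier on the way to the saddle point? How much energy separates the two sides? And how far do these numbers differ from one level to another?

The setting, unless another is named: electronic energy, B3LYP-D3(BJ)/def2-SVP, the gas phase, with a barrier measured from the separated molecules.

Take the geometry's own level to begin with. For the climb to the saddle point, the calculation gives a barrier of 16.3 kcal/mol above the separated molecules, in electronic energy at B3LYP-D3(BJ)/def2-SVP in the gas phase. The step as a whole comes with a reaction energy of -67.5 kcal/mol between the separate, relaxed molecules of the two sides, in electronic energy at B3LYP-D3(BJ)/def2-SVP in the gas phase.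

Now the same questions go to B3LYP/def2-SVP. This single point comes out with a barrier of 24.8 kcal/mol above the separated molecules, in electronic energy at B3LYP/def2-SVP//B3LYP-D3(BJ)/def2-SVP in the gas phase. The step as a whole then carries a reaction energy of -57.5 kcal/mol between the separate, relaxed molecules of the two sides, in electronic energy at B3LYP/def2-SVP//B3LYP-D3(BJ)/def2-SVP in the gas phase. How far apart do the two barriers stand? Set against B3LYP-D3(BJ)/def2-SVP, B3LYP/def2-SVP//B3LYP-D3(BJ)/def2-SVP raises the barrier, counted from the separated molecules, by 8.5 kcal/mol; both barriers are in electronic energy in the gas phase.

A last single point on the optimised structures remains. Its answer for the climb is a barrier of 20.2 kcal/mol above the separated molecules, in electronic energy at ωB97X-D/def2-SVP//B3LYP-D3(BJ)/def2-SVP in the gas phase. For the step as a whole it assigns a reaction energy of -75.9 kcal/mol between the separate, relaxed molecules of the two sides, in electronic energy at ωB97X-D/def2-SVP//B3LYP-D3(BJ)/def2-SVP in the gas phase. And the gap between this barrier and that of the geometry's own level? Set against B3LYP-D3(BJ)/def2-SVP, ωB97X-D/def2-SVP//B3LYP-D3(BJ)/def2-SVP raises the barrier, counted from the separated molecules, by 3.9 kcal/mol; both barriers are in electronic energy in the gas phase. Outside that comparison, ωB97M-V/def2-TZVP, which benchmarks usually find more accurate, gives this step a barrier of 21.9 kcal/mol and a reaction energy of -69.6 kcal/mol on the same geometries.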